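`[Pd+:2]<-1([C@H:5]([CH2:1]c2c(CC)nn(c2C(NCc2ccc(cc2)OCCCC)=O)C)C(=O)OC)<-[P:6](C)(c2c(cccc2)[P:3]1(C)C)C`

A: The organic partner is a methyl ester, bound to the metal through C5, the carbon beside its carbonyl. Its neighbour C1 carries H1 and a pyrazole ring, and that ring holds an ethyl group, a methyl group on nitrogen, and an amide whose nitrogen bears a benzyl group with a butoxy chain at the far end of its benzene ring. Here is the step: `[Pd+:2]<-1([C@H:5]([CH2:1]c2c(CC)nn(c2C(NCc2ccc(cc2)OCCCC)=O)C)C(=O)OC)<-[P:6](C)(c2c(cccc2)[P:3]1(C)C)C>>[PdH+:2]<-1<-2(<-[P:3](c3c([P:6]2(C)C)cccc3)(C)C)<-[CH:5](=[CH:1]1c1c(CC)nn(C)c1C(=O)NCc1ccc(OCCCC)cc1)C(OC)=O`.

B: The step is the loss of a beta hydrogen from a cationic palladium alkyl to the metal.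

A: Where do the structures come from?

B: Behind energies and coordinates stands a neural network potential, OrbMol v2.

A: What else sits on the metal?

B: The ligands on Pd2 at the start include bis(dimethylphosphino)benzene. P3 and P6 stand on neighbouring carbons of one benzene ring, and each carries methyl groups; with Pd2 they form a chelate ring.

A: Which atoms move?

B: In the drawing Pd2-H1 forms while C1-H1 breaks; C1 joins Pd2 as part of the bound alkene.

A: Does the start hold any contact beyond the bonds on the page?

B: The drawing leaves it out, but at the start H1 and C1 are already held by Pd2, an agostic contact.

A: How do the groups stand around the metal?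

B: At the start C5 stands across Pd2 from P6, at the end the former H1 from P3, and no rearranged form was calculated.

A: The ester stays on C5 and the pyrazole on C1. How do they stand at the end?

B: At the end the two groups on the bound alkene stand on opposite sides of the double bond.

A: Take the shape point by point, starting with the moving hydrogen.

B: In the first minimum C1-H1 is 1.20 Å, at the saddle point 1.73 Å. At the transition state Pd2-H1 is 1.59 Å, in the second minimum 1.58 Å.

A: And the carbons of the organic partner?

B: In the first minimum Pd2-C1 is 2.32 Å, at the saddle point 2.27 Å. At the saddle point Pd2-C5 measures 2.16 Å; it is 2.05 Å in the first minimum and 2.26 Å in the second minimum. In the first minimum C5-C1 is 1.49 Å, at the saddle point 1.41 Å, in the second minimum 1.37 Å.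

A: What do the phosphorus atoms do meanwhile?

B: Pd2-P3 is 2.24 Å in the first minimum, 2.31 Å in the transition state and 2.34 Å in the second minimum. Pd2-P6 reads 2.26 Å in the transition structure, against 2.31 Å in the first minimum and 2.22 Å in the second minimum. The angle C5-Pd2-P3 goes from 98° through 97° in the transition structure to 90°.

A: Were the energies used as they came?

B: OrbMol v2 imitates ωB97M-V/def2-TZVPD, and a small network taught at this level on like steps corrected the electronic energies.

A: On what scale do they stand?

B: The scale is gas-phase electronic energy, from the starting minimum, save where noted. The path takes a climb of 5.0 kcal/mol in electronic energy to the saddle point, and it carries a free energy barrier of 3.6 kcal/mol at 298 K and one atmosphere (low modes treated after Grimme). The barrier is that of a single initial conformer.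

A: Where does the step finish?

B: The step ends 2.7 kcal/mol above its start in electronic energy, and in free energy at 298 K the end lies at 1.9 kcal/mol against the start.

A: Where do the free energies get their thermal part?

B: The thermal terms were taken from the uncorrected potential.

A: What margin goes with these energies?

B: One barrier of the step, forward or back, lies near the method's error. Zero-point energy is missing from the electronic energies, while a hydrogen moves in this step.

A: What charge does the system carry?

B: The system carries a single positive charge in all, and no counterion was included.

A: And how does this stand in the wider chemistry?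

B: This is a single step of the cycle, from a complex taken as formed.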